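Look at the two molecules as they are drawn before you think about any energy. One partner is `[CH:4]#[N+:3][O-:5]`: C4 bears a hydrogen, N3 bears the formal positive charge and O5 the formal negative charge. The other is `COC(=O)[C:2](SC)=[CH2:1]`. What sits on its reacting carbons? C1 is a plain methylene end, while C2 bears both the methylthio group and the methyl ester group.

Now read the product, `COC(=O)[C@@:2]1(SC)[O:5][N:3]=[CH:4][CH2:1]1`. Two bonds form: C4-C1 is a new bond and O5-C2 is a new bond. The triple bond C4-N3 drops to a double bond, and the double bond C1-C2 drops to a single bond. In the product C2 has four different neighbours: O5, C1, the sulfur and the ester carbon. At the saddle point the reacting atoms form a ring of five atoms, and the ester carbonyl group is s-trans to the reacting double bond C1-C2.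

Where do the structures come from? The saddle point and the minima on both sides were optimised at B3LYP-D3(BJ)/def2-SVP in the gas phase; every other level is a single point on those structures. That leaves you with two questions. How high is the barrier? And how does that number depend on the level named beside it?

You need a convention here: barriers are counted from the separated molecules; unless something else is named they are given in electronic energy, in the gas phase, at B3LYP-D3(BJ)/def2-SVP.

Take the shifts ahead of the barriers themselves. For the dispersion term by itself, at B3LYP-D3(BJ)/def2-SVP, in electronic energy, the D3(BJ) dispersion term lowers the barrier, counted from the separated molecules, by 6.4 kcal/mol. Drop that dispersion term, change the basis set as well, and you find that going from B3LYP-D3(BJ)/def2-SVP to B3LYP/6-31G(d)//B3LYP-D3(BJ)/def2-SVP, in electronic energy in the gas phase, raises the barrier, counted from the separated molecules, by 5.3 kcal/mol. What about the remaining level? There, going from B3LYP-D3(BJ)/def2-SVP to ωB97M-V/def2-TZVP//B3LYP-D3(BJ)/def2-SVP, in electronic energy in the gas phase, raises the barrier, counted from the separated molecules, by 6.7 kcal/mol.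

Now the barriers. At the geometry's own level the calculation gives a barrier in electronic energy above the separated molecules at B3LYP-D3(BJ)/def2-SVP in the gas phase that comes to 3.2 kcal/mol. With the dispersion term left out you have a barrier in electronic energy above the separated molecules at B3LYP/def2-SVP//B3LYP-D3(BJ)/def2-SVP in the gas phase that comes to 9.6 kcal/mol. Next in the order of names stands a barrier in electronic energy above the separated molecules at B3LYP/6-31G(d)//B3LYP-D3(BJ)/def2-SVP in the gas phase that comes to 8.5 kcal/mol. The remaining single point yields a barrier in electronic energy above the separated molecules at ωB97M-V/def2-TZVP//B3LYP-D3(BJ)/def2-SVP in the gas phase that comes to 9.9 kcal/mol.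

How does the product side compare with the separate reactants? Take the levels in the order used for the barriers. The optimised structures give a -42.5 kcal/mol reaction energy in electronic energy between the separate, relaxed molecules of the two sides at B3LYP-D3(BJ)/def2-SVP in the gas phase. Then you meet a -36.9 kcal/mol reaction energy in electronic energy between the separate, relaxed molecules of the two sides at B3LYP/def2-SVP//B3LYP-D3(BJ)/def2-SVP in the gas phase. After it stands a -41.4 kcal/mol reaction energy in electronic energy between the separate, relaxed molecules of the two sides at B3LYP/6-31G(d)//B3LYP-D3(BJ)/def2-SVP in the gas phase. The list closes with a -48.8 kcal/mol reaction energy in electronic energy between the separate, relaxed molecules of the two sides at ωB97M-V/def2-TZVP//B3LYP-D3(BJ)/def2-SVP in the gas phase.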